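`C[CH2:5][OH:4].C[C:3](C)=[N:8]c1c(F)c(F)c(F)c(F)c1F>>C[CH:5]=[O:4].C[CH:3](C)[NH:8]c1c(F)c(F)c(F)c(F)c1F`

`C[CH2:5][OH:4].COC[N:8]=[C:3](C)C>>C[CH:5]=[O:4].COC[NH:8][CH:3](C)C`

As drawn, from left to right, either reaction is an uncatalysed transfer of two hydrogens from an alcohol to an imine.

One thing changes between the two structures: the group on N8 of the imine. In the pentafluorophenyl member, N8 carries a benzene ring in which five ring carbons each bear a fluorine. In the methoxymethyl member, N8 carries a methylene carbon, and that carbon carries a methoxy oxygen.

The alcohol in both reactions is ethanol, with H4 on its oxygen O4 and H5 as one of the two hydrogens on its carbon C5. The imine in both has two methyl groups on C3, and C3 is double-bonded to N8.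

Two bonds break, both in the alcohol: H5-C5 and O4-H4. Two bonds form, both on the imine: H5-C3 and H4-N8. H5 passes from carbon to carbon, and H4 passes from oxygen to nitrogen. C5-O4 rises to a double bond, and C3-N8 drops to a single bond.

The changed group is attached directly to N8, an atom that gains a bond in both reactions.

Both reactions give acetaldehyde, `C[CH:5]=[O:4]`, with C5 and O4 as its carbonyl group. The other product is a secondary amine with an isopropyl group on N8 that is built on C3: `CC(C)Nc1c(F)c(F)c(F)c(F)c1F` in the pentafluorophenyl member and `COCNC(C)C` in the methoxymethyl member.

The two barriers have the same kind of zero: the separated molecules; the kind of energy and the medium stay the same throughout: electronic energy, in the gas phase; no structure is optimised anew for either level: the geometries are those of B3LYP-D3(BJ)/def2-SVP; no lower barrier is named where the two lie within 1.0 kcal/mol. The pentafluorophenyl member's barrier stands at 21.2 kcal/mol and the methoxymethyl member's at 14.9 kcal/mol at B3LYP-D3(BJ)/def2-SVP: the two lie 6.3 kcal/mol apart, and the methoxymethyl member has the lower barrier. At ωB97M-V/def2-TZVP, the pentafluorophenyl member has a barrier of 32.6 kcal/mol and the methoxymethyl member one of 27.0 kcal/mol, a gap of 5.6 kcal/mol with the methoxymethyl member as the lower. Set against B3LYP-D3(BJ)/def2-SVP, ωB97M-V/def2-TZVP moves the pentafluorophenyl member's barrier by +11.4 kcal/mol and the methoxymethyl member's by +12.1 kcal/mol; taken as the methoxymethyl member's barrier less the pentafluorophenyl member's, the gap is -6.3 kcal/mol at B3LYP-D3(BJ)/def2-SVP and -5.6 kcal/mol at ωB97M-V/def2-TZVP, a move of 0.7 kcal/mol. Taking the counted pairs of the class together, 192 pairs of 189 reactions, the median size of a barrier's move is 11.0 kcal/mol, that of a gap's move 0.3 kcal/mol; 0.7 kcal/mol or less is the move of eight gaps in ten; the order that is called at B3LYP-D3(BJ)/def2-SVP, in 103 pairs, stands at ωB97M-V/def2-TZVP in 89, is turned round in none and is too close to call in 14; this pair is among those counted. When a further pair of the class is taken up, carry the gap over from B3LYP-D3(BJ)/def2-SVP to ωB97M-V/def2-TZVP unchanged and allow 0.7 kcal/mol, which covers eight cases of ten; a single barrier is another matter: its median move, 11.0 kcal/mol, is at least twice the gap's, 0.3 kcal/mol; these numbers leave aside how near either level comes to the truth. This pair's gap moves by 0.7 kcal/mol, within the allowance of 0.7 kcal/mol; the methoxymethyl member has the lower barrier at B3LYP-D3(BJ)/def2-SVP and at ωB97M-V/def2-TZVP alike: the order holds.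

How often such an estimate holds was counted on some computed cases of the class; for further cases it may hold less often.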